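The forecaster had only the drawing to go on: the reactant `C[C:4]1=[C:3](N)[C:1](=O)[C:8](=O)N1`, the product `C[C@@]1(C(N)=C=O)NC1=O`, and the list of bonds that change. It had no geometry, no energy and no bond order from any calculation.

The drawing itself says this. The reactant is a five-membered ring with two neighbouring carbonyl carbons, C1 and C8, and C8 also carries the ring nitrogen. On the other side of that nitrogen sits C4, which bears the methyl group and is double-bonded to C3, the carbon with the amino group. In the step C8-C1 breaks and C8-C4 forms. C8 changes its carbon partner while keeping the nitrogen, so the ring contracts to a three-membered lactam. C3 and C1 are left outside the new ring as an aminoketene side chain on C4, which is now bonded to four non-hydrogen neighbours. In the drawn structures C3-C4 drops to a single bond and C1-C3 rises to a double bond. The four reacting atoms C8, C1, C3 and C4 make up the ring of the transition state.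

The forecaster reasoned that the step should be costly on several counts. It argued that the reactant would give up the conjugation of its enamine with the two carbonyl groups. It judged that a three-membered ring and a ketene should make the product a high-energy species. It also thought that the migrating acyl carbon would lack a well-placed empty orbital for the slide, so that the geometry at the top should be strongly stretched. The forecaster concluded that the transition state should look like the product side, since the product was expected to lie well above the reactant. The forecaster pictured the old bond to C1 as already well broken, and it expected the new bond to C4 to be still the longer of the two.

Now to the geometry at the saddle point, starting with the new bond. The calculation gives C8-C4 at 1.78 Å at the transition state; the forecast of 2.15 Å for C8-C4 was 0.37 Å too long. For the bond being given up it finds C8-C1 at 2.21 Å, and the forecast of 2.05 Å for C8-C1 was 0.16 Å too short.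

How far have the two bonds come in terms of bonding? A word on definitions: bond orders are Wiberg bond orders in the IAO basis and charges are IAO charges, at B3LYP-D3(BJ)/def2-SVP. By this count, C8-C4 has covered 57% of the way to its product bond order at the transition state, and C8-C1 has covered 72% of the way to its product bond order. The calculation also says that on average the two forming and breaking bonds stand at 65% of their change in bond order. On the position of the transition state along the path: the blind forecast that the transition state would be late holds: the saddle point is late.

That leaves the height of the climb. As for conventions, barriers are counted from the minimum at the reactant end of the path; unless something else is named they are given in electronic energy, in the gas phase, at M06-2X/def2-TZVP//B3LYP-D3(BJ)/def2-SVP. The calculation gives a reaction energy of 51.4 kcal/mol in electronic energy between the minima at the two ends of the path at M06-2X/def2-TZVP//B3LYP-D3(BJ)/def2-SVP in the gas phase. For the step itself it gives an 81.3 kcal/mol barrier in electronic energy above the minimum at the reactant end of the path at M06-2X/def2-TZVP//B3LYP-D3(BJ)/def2-SVP in the gas phase. On that figure, the blind forecast of 47.0 kcal/mol for the barrier in electronic energy above the minimum at the reactant end of the path at M06-2X/def2-TZVP//B3LYP-D3(BJ)/def2-SVP in the gas phase was 34.3 kcal/mol too low.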